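Exam question: how high is the barrier of this step at each level of theory, when all the levels share structures from the same optimisation?

The bonds to be made, in `CC/[CH:7]=[N+:8](/C)[O-:1].FC(F)(F)[N:5]=[CH2:3]>>CC[C@H:7]1[N:8](C)[O:1][N:5](C(F)(F)F)[CH2:3]1`, are C7-C3 and O1-N5. No atom pair comes apart. C7-N8 drops to a single bond, and C3-N5 drops to a single bond as well. Reading the left side, C7 carries an ethyl group and is doubly bonded to N8. N8 carries a methyl group and a formal positive charge, and it is joined to O1, which has a formal negative charge. In the other molecule, a methylene end, C3, is doubly bonded to N5, and N5 carries the trifluoromethyl group. The right side is a five-membered ring that runs C7, N8, O1, N5, C3 and back to C7.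

As drawn, from left to right, this step is a 1,3-dipolar cycloaddition of a nitrone to an imine. This way round is one of two ways in which these two partners could add; calculation alone does not settle which way such partners take in an experiment.

The saddle point, of exo shape, and the minima on both sides were optimised at B3LYP-D3(BJ)/def2-SVP. What does the climb to that saddle point cost, and what lies between the two sides? What becomes of each number when the same structures go to another level?

Energies are given in electronic energy at B3LYP-D3(BJ)/def2-SVP in the gas phase and a barrier is counted from the separated molecules, unless something else is named. At the start stands the geometry's own level, where the calculation gives a barrier of 9.4 kcal/mol at B3LYP-D3(BJ)/def2-SVP in the gas phase, in electronic energy, above the separated molecules. The two sides of the step are separated by a 1.3 kcal/mol reaction energy at B3LYP-D3(BJ)/def2-SVP in the gas phase, in electronic energy, between the separate, relaxed molecules of the two sides.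

The next level leaves the dispersion term out. Its single points give a barrier of 16.2 kcal/mol at B3LYP/def2-SVP//B3LYP-D3(BJ)/def2-SVP in the gas phase, in electronic energy, above the separated molecules. Between the two sides stands an 8.0 kcal/mol reaction energy at B3LYP/def2-SVP//B3LYP-D3(BJ)/def2-SVP in the gas phase, in electronic energy, between the separate, relaxed molecules of the two sides. What is the dispersion term's share in the barrier? At B3LYP-D3(BJ)/def2-SVP, in electronic energy, the D3(BJ) dispersion term lowers the barrier, counted from the separated molecules, by 6.8 kcal/mol.

The last level differs in both functional and basis set. Single points on the same structures return a barrier of 17.1 kcal/mol at ωB97X-D/def2-TZVP//B3LYP-D3(BJ)/def2-SVP in the gas phase, in electronic energy, above the separated molecules. For the two sides they return a 2.9 kcal/mol reaction energy at ωB97X-D/def2-TZVP//B3LYP-D3(BJ)/def2-SVP in the gas phase, in electronic energy, between the separate, relaxed molecules of the two sides. How large is the shift against the geometry's own level? From B3LYP-D3(BJ)/def2-SVP to ωB97X-D/def2-TZVP//B3LYP-D3(BJ)/def2-SVP the barrier, counted from the separated molecules, rises by 7.7 kcal/mol; both barriers are in electronic energy in the gas phase.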